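In `O=[C:6]1[CH2:8][CH:9]=[CH:3][C@H:5](c2ccco2)[O:1]1>>O=[C:6]=[O:1].c1coc(/[CH:5]=[CH:3]\[CH:9]=[CH2:8])c1` two bonds have to break, C8-C6 and C5-O1, and no bond has to form between atoms that are unbonded in the reactant. The remaining changes are changes of order between atoms already joined. The reactant `O=[C:6]1[CH2:8][CH:9]=[CH:3][C@H:5](c2ccco2)[O:1]1` is a six-membered ring of five carbons and one oxygen, running O1, C6, C8, C9, C3, C5 and back to O1. O1 and C6 belong to the ester group: C6 is the carbonyl carbon and O1 its ring oxygen. C8 is a methylene group joined to C6 and C9. C9 and C3 are the two carbons of the ring double bond. C5 carries a hydrogen, O1 and the furan ring, and it is the stereocentre as drawn.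

Now walk around the ring. C8-C6 breaks, and C8-C9 rises to a double bond. C9-C3 drops to a single bond, and C3-C5 rises to a double bond. C5-O1 breaks, and O1-C6 rises to a double bond. C6 then carries two double bonds to oxygen, and this fragment is `O=C=O`. The other four ring atoms, C5, C3, C9 and C8, make up the four-carbon chain of the diene `[CH2:8]=[CH:9]/[CH:3]=[CH:5]\c1ccco1`, with the furan ring on C5. In the diene C5 is an alkene carbon and no longer a stereocentre. Each of the six ring bonds changes, and no bond of the furan ring does. The open question is how high the barrier to this one step lies.

Each number in a solvent rests on single points at the gas-phase geometries, in electronic energy at B3LYP-D3(BJ)/def2-SVP, and is set against the gas phase; the barrier is counted from the minimum at the reactant end of the path; up to 0.5 kcal/mol counts as about the same. Between this ring and its two products the calculation finds a barrier of 35.7 kcal/mol in the gas phase. In the conductor-like model acetonitrile lowers the barrier by 4.1 kcal/mol and toluene lowers it by 2.0 kcal/mol. In SMD acetonitrile lowers the barrier by 3.1 kcal/mol and toluene lowers it by 1.4 kcal/mol. The two continuum models part most for acetonitrile: SMD gives a barrier 1.0 kcal/mol higher than the conductor-like model. Charges are IAO charges. The labelled atoms are, as drawn, the ring atoms O1, C6, C8, C9, C3 and C5 of the reactant, and at them C8-C6 and C5-O1 break, C8-C9, C3-C5 and O1-C6 rise to double bonds, and C9-C3 drops to a single bond. At the transition state the labelled atoms bear about as much charge, signs aside, as at the reactant end of the path. Of every 100 steps computed alike whose labelled atoms bear about as much charge, signs aside, at the transition state, acetonitrile in the conductor-like model lowers the barrier in 51, leaves it about the same in 33 and raises it in 16: this step is one of the 51 with the lower barrier; in SMD acetonitrile lowers this step's barrier. B3LYP-D3(BJ)/def2-SVP puts this step's gas-phase barrier too low: on the same geometries ωB97M-V/def2-TZVP gives 45.0 kcal/mol.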